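What sits on or next to the reacting atoms in `CC(=O)N(C)[C:2]1=[CH:4][CH2:5][C:8](=O)[O:6][CH2:9]1>>CC(=O)N(C)[C:2]([CH:4]=[CH2:5])=[CH2:9].O=[C:8]=[O:6]`?

The step drawn here, read from left to right, is a retro-hetero-Diels-Alder loss of carbon dioxide from a 3,6-dihydro-2-pyranone to a diene.

What does the reactant hold? It is a six-membered ring of five carbons and one oxygen, with one carbon-carbon double bond and one ester group inside the ring.

Where do the groups stand? C2 carries a nitrogen that bears a methyl group and an acetyl group. C2 is joined by the ring's double bond to C4, which bears one hydrogen, and by a single bond to C9, a methylene carbon. C5, also a methylene carbon, links C4 to C8. C8 is the carbonyl carbon of the ester: it holds its unlabelled oxygen by a double bond and O6 by a single bond. O6 links C8 to C9.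

Which bonds are lost? Two bonds break: C5-C8 and C9-O6. These are the two links that tie the C8 and O6 unit to the rest of the ring.

Which bonds change their order? C5-C4 rises to a double bond, and C2-C9 rises to a double bond. C4-C2 drops to a single bond. O6-C8 rises to a double bond.

Does any hydrogen shift? No: C4 bears one hydrogen on both sides of the arrow, and C5 and C9 bear two each. The nitrogen group stands on C2 on both sides as well.

What is new in the products? The ring is gone: `[CH2:5]=[CH:4][C:2](=[CH2:9])N(C)C(C)=O` is an open diene with methylene ends at C5 and C9, and C8 has left with O6 and its other oxygen as `O=C=O`.

Both barriers are electronic energies in the gas phase, counted from the reactant at its lowest located minimum, on geometries from B3LYP-D3(BJ)/def2-SVP. This step's barrier is 50.1 kcal/mol at M06-2X/def2-TZVP and 48.1 kcal/mol at ωB97M-V/def2-TZVP: it moves by -2.0 kcal/mol. Eight of ten of the 476 steps of its class computed alike show a move between -1.8 kcal/mol and -0.9 kcal/mol, with a median of -1.4 kcal/mol: this step lies under the lower end of that span. Add the class's median to a barrier at M06-2X/def2-TZVP: in eight of ten or more of these steps the sum lay within 0.5 kcal/mol of the barrier at ωB97M-V/def2-TZVP; on a next step of the class allow for as much. This step's own sum, 48.7 kcal/mol, misses its barrier at ωB97M-V/def2-TZVP by 0.6 kcal/mol: more than the allowance.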